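`C#[C:3][C:9]#[C:4]C=O`

One bond has to be made in this step: C4-C3 forms. Nothing is broken outright. The reactant is `C#[C:3][C:9]#[C:4]C=O`, an open chain of carbon atoms that carries a terminal alkyne at one end and an aldehyde group at the other. In this chain C3 is bonded to C9, and C9 is bonded to C4, so C3 and C4 are separated by a single atom. The aldehyde group stands on C4, and the terminal alkyne carbon stands on C3. The product is `[CH-]=[C:3]1[C+:9]=[C:4]1C=O`. Joining C4 to C3 closes a ring of three atoms, made up of C3, C9 and C4, and the reacting atoms form the same ring of three at the transition state. In the drawn product C9 bears a formal positive charge, and the carbon outside the ring, attached to C3, bears a formal negative charge. The bond C4-C9, drawn triple in the reactant, drops to a double bond in the product, and so does the triple bond between C3 and the terminal alkyne carbon. The aldehyde group is drawn unchanged on both sides.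

Several things are open. How long is C4-C3 at the start of the stretch in which the bonds change, and what is the energy there? Where on that stretch does the transition state lie? How high is the barrier?

Two conventions come before the numbers. For the bonds, by bond order is meant the Wiberg bond order in the IAO basis. For the energies, what follows is electronic energy at B3LYP-D3(BJ)/def2-SVP in the gas phase wherever nothing else is named, with each barrier counted from the minimum at the reactant end of the path.

The place to look at the reactant end of the stretch is the gap between C4 and C3, the two atoms that flank C9. The calculation gives the following there: 6% into the stretch of the path in which the bonds change, the electronic energy at B3LYP-D3(BJ)/def2-SVP in the gas phase stands at 44.6 kcal/mol above the minimum at the reactant end of the path; C4-C3 is 2.15 Å long (bond order 0.06).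

Next to look at is the same pair of atoms close to the top of the profile, where the ring of three atoms is closing. According to the calculation, 75% into that stretch the energy stands at 56.7 kcal/mol; C4-C3 is 1.72 Å long (bond order 0.47).

Where does the transition state lie relative to this point? In the calculation, the transition state comes at 73% of the stretch of the path in which the bonds change. As for its character, judged by how far the bond changes have come, the transition state is late. The new bond can be placed on the same scale: the calculation finds that C4-C3 reaches half of its change at 63% of the stretch of the path in which the bonds change. As for the form of the profile, the path runs in one stage.

What remains is the height of the climb. For the ring closure the calculation gives a barrier of 56.7 kcal/mol in electronic energy above the minimum at the reactant end of the path at B3LYP-D3(BJ)/def2-SVP in the gas phase. With the energy taken at a second level on the same geometries, the calculation gives a barrier of 53.7 kcal/mol in electronic energy above the minimum at the reactant end of the path at ωB97M-V/def2-TZVP//B3LYP-D3(BJ)/def2-SVP in the gas phase.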